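On the left of `N#CCS[C:9]([O:6][CH2:5][CH:3]=[CH2:8])=[S:2]>>N#CCS[C:9](=[O:6])[S:2][CH2:8][CH:3]=[CH2:5]`, C9 is bonded to three atoms: doubly to S2, singly to O6, and singly to a sulfur atom bearing the cyanomethyl group. O6 carries the allyl chain through its methylene carbon C5, with C3 next along the chain and C8 at the methylene end. C5 and C8 each carry two hydrogens, and C3 carries one.

As drawn, from left to right, this step is a [3,3] rearrangement of an O-allylic thiono compound to the S-allylic thiolo compound, drawn as one step.

What is each molecule? The reactant is a dithiocarbonate in which the oxygen O6 bears the allyl chain and the sulfur S2 bears no carbon group beyond C9. The product is a dithiocarbonate too, with O6 as a carbonyl oxygen on C9 and with two sulfur atoms on that carbon, one bearing the cyanomethyl group and S2 bearing the allyl chain.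

Which single bonds are new and which are gone? S2-C8 forms, and O6-C5 breaks. The chain is now attached through C8, and C5 is its methylene end.

What becomes of the double bonds? C9-O6 rises to a double bond, and S2-C9 drops to a single bond. In the chain, C5-C3 rises to a double bond, and C3-C8 drops to a single bond.

The comparison is of electronic energies in the gas phase; by reaction energy is meant the difference between the reactant and the product, each at its lowest located minimum; the geometries come from B3LYP-D3(BJ)/def2-SVP and stay the same at both levels. This step's reaction energy reads -13.1 kcal/mol at B3LYP-D3(BJ)/def2-SVP and -14.5 kcal/mol at ωB97M-V/def2-TZVP, a shift of -1.4 kcal/mol. Among the 344 steps counted for this class, the median shift is -1.3 kcal/mol, with eight of ten between -1.9 kcal/mol and -0.8 kcal/mol; this step is among those counted and lies inside that span. On a further step of the class, the class's rule gives its reaction energy at ωB97M-V/def2-TZVP as the one at B3LYP-D3(BJ)/def2-SVP less 1.3 kcal/mol; the margin is 0.6 kcal/mol (how far the span above reaches from its median); such a margin covers the move from one level to the other and says nothing of the error left at the second. Applied to this step, the rule turns -13.1 kcal/mol into -14.4 kcal/mol (less 1.3 kcal/mol), where ωB97M-V/def2-TZVP gives -14.5 kcal/mol, a gap of 0.1 kcal/mol, inside the margin.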